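A: Start with what the forecaster could see: the two drawn structures, `O=[C:1]1[CH2:4]O[C:2](O)=[N:7]1` and `O=C=NC1(O)CO1`, the list of bonds that change, and the method. No energy, no length and no bond order of the calculation was in view.

B: Then read me the structures.

A: The reactant is a five-membered ring. The methylene carbon C4 is bonded to the carbonyl carbon C1 and to the ring oxygen. C2 carries a hydroxyl group, the ring oxygen and the nitrogen N7. In the step, C4-C1 breaks and C4-C2 forms. The ring oxygen stays on C4 and on C2, so the product has a three-membered ring, and C1 ends up in an isocyanate group attached through N7.

B: How did the forecaster reason from there?

A: The forecaster pictured C4 bridging C1 and C2 across N7. It reasoned that a methylene group should be a poor migrating group, since it has no lone pair or pi system to support the shared bonding. The forecaster judged C2 to be a reluctant partner for the new bond. The forecaster expected an energetically costly product and therefore a late transition state. On the lengths, it expected the new bond to be already fairly short and the breaking bond to be clearly stretched. The barrier should be very high in the forecaster's view.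

B: Geometry, then. What holds the reacting atoms at the saddle point?

A: They form a ring of four atoms, C4, C1, N7 and C2. The optimised structure shows C4-C2 at 1.83 Å at the transition state. The forecast of 1.92 Å for C4-C2 is 0.09 Å longer than the calculated value and counts as a hit.

B: And the bond to the carbonyl carbon?

A: The calculation starts from C4-C1 at 1.55 Å at the reactant end of the path. The saddle point has C4-C1 at 2.17 Å at the transition state. For this distance, the forecast of 2.12 Å for C4-C1 is 0.05 Å shorter than the calculated value and counts as a hit.

B: Is it a true saddle point for this motion?

A: It carries a single imaginary frequency of 763i cm-1, and C4-C2 makes up 50% of the stretching of the two forming and breaking bonds in the imaginary mode.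

B: Now the cost. Which convention?

A: Throughout, the level is ωB97M-V/def2-TZVP//B3LYP-D3(BJ)/def2-SVP in the gas phase and the energies are given in electronic energy, unless something else is named; a barrier is counted from the minimum at the reactant end of the path. The product side comes with a 31.6 kcal/mol reaction energy in electronic energy between the minima at the two ends of the path at ωB97M-V/def2-TZVP//B3LYP-D3(BJ)/def2-SVP in the gas phase. The climb itself is a barrier of 76.9 kcal/mol in electronic energy above the minimum at the reactant end of the path at ωB97M-V/def2-TZVP//B3LYP-D3(BJ)/def2-SVP in the gas phase. On that figure, the blind forecast of 62.0 kcal/mol for the barrier in electronic energy above the minimum at the reactant end of the path at ωB97M-V/def2-TZVP//B3LYP-D3(BJ)/def2-SVP in the gas phase lies 14.9 kcal/mol under the calculated value.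

B: That leaves the question of where the saddle point lies between the two ends. What is the yardstick?

A: A word on terms: by bond order is meant the Wiberg bond order in the IAO basis, by charge the IAO charge, at B3LYP-D3(BJ)/def2-SVP. By that yardstick, C4-C2 stands at 43% of its change in bond order at the transition state, and C4-C1 stands at 70% of its change in bond order.

B: And the two combined?

A: On average the two forming and breaking bonds stand at 57% of their change in bond order.

B: So the position of the saddle point?

A: The blind forecast that the transition state would be late does not hold: the saddle point is central.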